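`C[CH:4]([CH3:6])[S@@+:9](C)[CH-:3]c1cc(F)cc(F)c1`

Notes to self on this ylide step, starting from the drawing. S9 carries the positive charge and three carbons: a methyl group, C3 and C4. C3 is the ylide carbon. It carries the negative charge, one hydrogen and a phenyl ring with two fluorines, both meta to C3. C4 carries one hydrogen, a methyl group and C6, which is a second methyl carbon, so the sulfur bears an isopropyl group with C4 as its attachment point. H6 is one of the three hydrogens on C6. C3 and H6 are separate atoms on the left-hand side, with S9 and C4 and C6 lying between them along the chain.

The step as drawn: `C[CH:4]([CH3:6])[S@@+:9](C)[CH-:3]c1cc(F)cc(F)c1>>C[CH:4]=[CH2:6].C[S:9][CH2:3]c1cc(F)cc(F)c1`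

The step drawn here, read from left to right, is an alpha',beta elimination of a free sulfonium ylide over five centres, the ylide carbon taking the beta hydrogen, giving an alkene and a sulfide.

The five atoms to keep in view are H6, C6, C4, S9 and C3. Comparing the two sides of the drawing: H6-C3 forms, H6-C6 breaks, C4-S9 breaks, and C6-C4 rises to a double bond. On the right, S9 is the sulfur of a neutral sulfide, still bonded to its methyl group and to C3, and C3 is a methylene carbon on the ring. Both formal charges are gone on that side.

The drawing stops there and the calculation takes over. Energies are given in electronic energy at B3LYP-D3(BJ)/def2-SVP in the gas phase and a barrier is counted from the minimum at the reactant end of the path, unless something else is named. Also, by bond order is meant the Wiberg bond order in the IAO basis, by charge the IAO charge.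

Look at C4-S9 and at H6 between C6 and C3: 51% of the way along the stretch of the path in which the bonds change, the electronic energy at B3LYP-D3(BJ)/def2-SVP in the gas phase lies 12.1 kcal/mol above the minimum at the reactant end of the path; H6-C3 measures 1.82 Å (bond order 0.16), H6-C6 measures 1.16 Å (0.77), C4-S9 measures 2.42 Å (0.42).

Where does the transition state lie? The transition state lies at 59% of the stretch of the path in which the bonds change. The climb to that saddle point comes out as a barrier of 13.0 kcal/mol at B3LYP-D3(BJ)/def2-SVP in the gas phase, in electronic energy, above the minimum at the reactant end of the path. The calculation's second figure for the same climb is a barrier of 23.4 kcal/mol at ωB97M-V/def2-TZVP//B3LYP-D3(BJ)/def2-SVP in the gas phase, in electronic energy, above the minimum at the reactant end of the path.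

How far have the bonds moved at that saddle point? The three forming and breaking bonds have made 39% of their change in bond order at the transition state, on average: by that measure (under 40% early, over 60% late) it is early; where it lies on the way, in per cent of the stretch, is another measure.

Do H6-C6 and H6-C3 change together or one after the other? Along the path H6-C6 and H6-C3 change together. Placed on the path, H6-C3 is half changed at 64% of the stretch of the path in which the bonds change, and H6-C6 is half changed at 64% of that stretch. At the saddle point itself, at the transition state, H6-C6 and H6-C3 are about equally far along.

And C4-S9 at the transition state? At the transition state, C4-S9 is further along than H6-C3, and C4-S9 is further along than H6-C6 at the transition state. Placed on the path, C4-S9 is half changed at 54% of the stretch of the path in which the bonds change. Over the whole step, along the path the bonds change in one stage.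

Now look at the former H6 on C3, and at C4 and S9: 97% of the way along the stretch of the path in which the bonds change, the electronic energy at B3LYP-D3(BJ)/def2-SVP in the gas phase lies 13.7 kcal/mol below the minimum at the reactant end of the path; H6-C3 measures 1.11 Å (bond order 0.88), H6-C6 measures 2.05 Å (0.04), C4-S9 measures 2.78 Å (0.06).

From the point at 97% of that stretch the energy has 10.5 kcal/mol yet to fall to the minimum at the product end of the path. The calculation gives the step a -24.2 kcal/mol reaction energy at B3LYP-D3(BJ)/def2-SVP in the gas phase, in electronic energy, between the minima at the two ends of the path.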